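I start with the alkene, `C/[CH:4]=[CH:2]\OC(F)(F)F`. C4 carries a methyl group. C2 carries the trifluoromethoxy group through its oxygen. The two carbons share the double bond.

Now the other partner, `[CH:1]#[N+:6][CH2-:7]`. C1 carries one hydrogen. N6 stands in the middle. C7 is a methylene end.

Written out, the step is `[CH:1]#[N+:6][CH2-:7].C/[CH:4]=[CH:2]\OC(F)(F)F>>C[C@@H:4]1[CH2:7][N:6]=[CH:1][C@@H:2]1OC(F)(F)F`. C1-C2 forms. C7-C4 forms. C2-C4 drops to a single bond, and C1-N6 drops from a triple to a double bond. The product, `C[C@@H]1CN=C[C@@H]1OC(F)(F)F`, holds a ring of five atoms.

The step drawn here, read from left to right, is a 1,3-dipolar cycloaddition of a nitrile ylide to an alkene.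

What should the barrier be from the structures alone? The forecaster reasoned that the dipole was a very reactive species of high energy. It expected a small frontier gap to make this dipole add readily even to a plain alkene. The ether oxygen on C2 should donate into the double bond. The forecaster reasoned that the trifluoromethyl group drained much of that donation and left the alkene close to neutral. It thought the cis arrangement of the methyl and trifluoromethoxy groups would add some cost. The forecaster guessed one figure for the barrier from these points.

And the reaction energy? It expected a strongly negative value. The forecaster reasoned that a carbon-carbon pi bond and the delocalized dipole were traded for two new carbon-carbon sigma bonds and a carbon-nitrogen double bond. It also reasoned that the dipole started from a very high energy.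

Now I need an energy. The level is ωB97M-V/def2-TZVP//B3LYP-D3(BJ)/def2-SVP in the gas phase, the energies are given in electronic energy and a barrier is counted from the separated molecules, unless something else is named.

The calculation gives a barrier of 9.6 kcal/mol at ωB97M-V/def2-TZVP//B3LYP-D3(BJ)/def2-SVP in the gas phase, in electronic energy, above the separated molecules. The blind forecast of 10.0 kcal/mol for the barrier in electronic energy above the separated molecules at ωB97M-V/def2-TZVP//B3LYP-D3(BJ)/def2-SVP in the gas phase was 0.4 kcal/mol too high, which counts as a hit.

I keep the structures and change the method. One set of structures, the saddle point and the minima on both sides as optimised at B3LYP-D3(BJ)/def2-SVP, gives a barrier in electronic energy above the separated molecules in the gas phase of 6.3 kcal/mol at B3LYP-D3(BJ)/def2-SVP, 11.3 kcal/mol at B3LYP/6-31G(d), 4.6 kcal/mol at B3LYP-D3(BJ)/6-31G(d), 7.4 kcal/mol at M06-2X/6-311+G(d,p) and 9.6 kcal/mol at ωB97M-V/def2-TZVP.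

I take the shifts in turn. First, set against B3LYP-D3(BJ)/def2-SVP, B3LYP/6-31G(d)//B3LYP-D3(BJ)/def2-SVP raises the barrier, counted from the separated molecules, by 5.0 kcal/mol; both barriers are in electronic energy in the gas phase. Next, set against B3LYP-D3(BJ)/def2-SVP, M06-2X/6-311+G(d,p)//B3LYP-D3(BJ)/def2-SVP raises the barrier, counted from the separated molecules, by 1.1 kcal/mol; both barriers are in electronic energy in the gas phase. Then, set against B3LYP-D3(BJ)/def2-SVP, B3LYP-D3(BJ)/6-31G(d)//B3LYP-D3(BJ)/def2-SVP lowers the barrier, counted from the separated molecules, by 1.7 kcal/mol; both barriers are in electronic energy in the gas phase.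

One question remains on the barrier: the surroundings. I begin with one solvent. At B3LYP-D3(BJ)/def2-SVP, in electronic energy, a conductor-like polarizable continuum model of acetonitrile in place of the gas phase raises the barrier, counted from the separated molecules, by 2.2 kcal/mol. With the other model of that solvent, at B3LYP-D3(BJ)/def2-SVP, in electronic energy, the SMD (solvation model based on density) continuum model of acetonitrile in place of the gas phase raises the barrier, counted from the separated molecules, by 1.6 kcal/mol. I move to the second solvent. Here, at B3LYP-D3(BJ)/def2-SVP, in electronic energy, a conductor-like polarizable continuum model of toluene in place of the gas phase raises the barrier, counted from the separated molecules, by 1.2 kcal/mol. With its other model, at B3LYP-D3(BJ)/def2-SVP, in electronic energy, the SMD (solvation model based on density) continuum model of toluene in place of the gas phase moves the barrier, counted from the separated molecules, by 0.6 kcal/mol: the two values count as about the same.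

Where does the step lead? The step has a -74.7 kcal/mol reaction energy at ωB97M-V/def2-TZVP//B3LYP-D3(BJ)/def2-SVP in the gas phase, in electronic energy, between the separate, relaxed molecules of the two sides. The blind forecast of -62.0 kcal/mol for the reaction energy in electronic energy between the separate, relaxed molecules of the two sides at ωB97M-V/def2-TZVP//B3LYP-D3(BJ)/def2-SVP in the gas phase was 12.7 kcal/mol too high. The path has a -70.2 kcal/mol reaction energy at ωB97M-V/def2-TZVP//B3LYP-D3(BJ)/def2-SVP in the gas phase, in electronic energy, between the minima at the two ends of the path. The same path has a -62.3 kcal/mol reaction energy at B3LYP-D3(BJ)/def2-SVP in the gas phase, in electronic energy, between the minima at the two ends of the path.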